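A: In `O=[C:2]1[CH2:1][CH2:8][C@@H:6]1OC(F)(F)F>>O=[C:2]=[CH2:1].FC(F)(F)O[CH:6]=[CH2:8]` the bonds to break are C1-C8 and C6-C2, and no new bond forms between atoms that start apart.

B: Walk me round the reactant, `O=C1CC[C@@H]1OC(F)(F)F`, atom by atom.

A: It is a cyclobutanone: the four-membered ring runs from C2 to C1, on to C8, on to C6 and back to C2. C2 is the carbonyl carbon. C1 and C8 are methylene carbons. C6 is a ring methine carbon, and it bears the trifluoromethoxy group through that group's oxygen.

B: Do C1-C8 and C6-C2 share an atom?

A: They share none: they are opposite edges of the ring, and the ring bonds left over are C1-C2 and C8-C6.

B: What does each pair of carbons become?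

A: C2 and C1 leave with the carbonyl oxygen as the ketene `[CH2:1]=[C:2]=O`, and C1-C2 rises to a double bond. C6 and C8 leave with the trifluoromethoxy group as `[CH2:8]=[CH:6]OC(F)(F)F`, and C8-C6 rises to a double bond.

B: Are the two products alike at their ends?

A: Each has a methylene end: C1 in the ketene, C8 in the other product. At the far end, C2 is double-bonded to the carbonyl oxygen, and C6 carries one hydrogen and the oxygen of the trifluoromethoxy group.

B: Does any hydrogen change its carbon?

A: None does. C1 and C8 each carry two hydrogens on both sides of the arrow, and C6 carries one. The carbonyl oxygen stays on C2, and the trifluoromethoxy group stays on C6.

B: And the stereocentre?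

A: C6 is the one stereocentre drawn in the reactant, and the drawn products have none. One ring molecule goes in and two open-chain molecules come out, in the same step.

B: How high is the saddle point between those structures?

A: No structure was relaxed in a solvent: each number there rests on single points at the gas-phase geometries and is set against the gas phase; energies are electronic, at B3LYP-D3(BJ)/def2-SVP, the barrier counted from the minimum at the reactant end of the path; 0.5 kcal/mol or less counts as about the same. The calculation finds a barrier of 52.3 kcal/mol in the gas phase.

B: Acetonitrile lowers the barrier by 0.8 kcal/mol in the conductor-like model and raises it by 0.6 kcal/mol in SMD.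

A: Toluene lowers the barrier by 0.4 kcal/mol in the conductor-like model and raises it by 1.1 kcal/mol in SMD: the first counts as about the same as in the gas phase.

B: In the conductor-like model the barrier comes out about the same in acetonitrile and in toluene: 0.4 kcal/mol apart.

A: Charges are IAO charges.

B: The labelled atoms are the ring carbons C1, C2, C6 and C8 as drawn, and at them C1-C8 and C6-C2 break and C1-C2 and C8-C6 rise to double bonds.

A: The labelled atoms bear about as much charge, whatever its sign, at the transition state as at the reactant end of the path. Of every 100 steps computed alike whose labelled atoms bear about as much charge, signs aside, at the transition state, acetonitrile in the conductor-like model lowers the barrier in 51, leaves it about the same in 33 and raises it in 16: this step is one of the 51 with the lower barrier; in SMD acetonitrile raises this step's barrier.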